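On seeing `c1(nc(sc1)-c1ccccc1)CC(=O)N[C@H]1[C@@H]2N(C(=C(Cl)CS2)[C@@:8]([O-:10])([NH+:11]2CCCC2)OC)C1=O.[nH:5]1[c:6](cccc1)=[O:2]>>C(c1nc(sc1)-c1ccccc1)C(=O)N[C@H]1[C@H]2SCC(=C([C@@:8](OC)([OH:10])[N:11]3CCCC3)N2C1=O)Cl.c1[c:6]([OH:2])[n:5]ccc1` the forecaster thought of the pyridone as a partner working on two sites of the substrate at once. The step is a proton relay by way of 2-pyridone which converts a zwitterionic tetrahedral adduct into the neutral one.

The drawings fix the atoms at issue. In the substrate, C8 carries four groups: a methoxy group, the ring system, O10 and N11. O10 bears a formal negative charge. N11 lies in a five-membered ring, bears H11 and has a formal positive charge. The remainder of the substrate, with its fused four- and six-membered rings, is drawn the same on both sides. The pyridone carries H5 on N5, and O2 stands on C6 as a carbonyl oxygen. The bonds O10-H5 and H11-O2 form, and N11-H11 and N5-H5 break. In the products O10 bears the former H5 and N11 carries neither hydrogen nor charge, while the six-membered ring of the partner has a bare N5 and the former H11 on O2.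

The forecaster reasoned that the separated charges on O10 and N11 would be poorly stabilised in the gas phase. It expected the partners to lie tightly bound, with short contacts from N5 to O10 and from N11 to O2. It thought that both protons would shift inside this one cyclic arrangement. It expected N5-H5 to be stretched by the negative oxygen from the outset of the step. The barrier should then be mostly the cost of compressing the ring of contacts and of shifting the protons together. The forecaster pictured the top of the barrier with H5 near the centre between N5 and O10. It expected the two distances to H5 to be equal there.

OrbMol v2 (a neural network potential) yielded energies and structures. Throughout what follows, the zero is the path's first minimum, with gas-phase electronic energy; at the start of the path the molecules form one complex.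

How high is the step, and what does it release? The balance comes to a reaction energy of -3.4 kcal/mol between the minima at either end, the products staying together as one complex. The reactants face a barrier of 4.9 kcal/mol. The blind forecast of 3.5 kcal/mol for the barrier came out 1.4 kcal/mol too low. The start is one located arrangement of the partners, in one conformer, which need not be the lowest.

Where does each proton stand in the three structures? H11 is the proton to take up at this stage. For this proton the computation returns N11-H11 at 1.05 Å in the path's first minimum and an N11-H11 distance of 1.11 Å at the transition state. Its new partner O2 shows H11-O2 of length 1.46 Å in the transition structure and an H11-O2 distance of 1.00 Å at the path's product end.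

For the changes in bonding, Wiberg bond orders come from GFN2-xTB. The same proton has an N11-H11 bond order of 0.67 in the transition state and an H11-O2 bond order of 0.21. The heavy-atom bonds around the two sites carry a C8-O10 bond order of 1.13, a C8-N11 bond order of 0.82 and an O2-C6 bond order of 1.36. The other proton, H5, shows an O10-H5 bond order of 0.49 and an N5-H5 bond order of 0.37.

The distances to H5 remain. The reactant and the product have, in turn, an N5-H5 distance of 1.04 Å at the path's start and an O10-H5 distance of 0.99 Å in the path's last minimum. For the crest itself, the calculation yields O10-H5 at 1.16 Å in the transition state. The guess of 1.24 Å for O10-H5 lay 0.08 Å too long. On the pyridone side the corresponding distance is an N5-H5 distance of 1.34 Å in the transition state. The forecast of 1.25 Å for N5-H5 lay 0.09 Å too short. The potential mimics ωB97M-V in def2-TZVPD. The energy of the saddle point was lowered by three tenths of a kcal/mol, to agree with DFT on related steps. The electronic energies contain no zero-point energy, while a hydrogen moves in this step.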